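Take nothing on trust, and start with what is drawn: `C[N:5]=[N+:8]=[N-:7].CC(=O)OC[C:3]#[C:4]C>>CC(=O)OC[c:3]1[n:5](C)[n:8][n:7][c:4]1C`. The step drawn here, read from left to right, is a 1,3-dipolar cycloaddition of an azide to an alkyne.

At the reactant end of the path there are two molecules to inspect. The azide `C[N:5]=[N+:8]=[N-:7]` is a chain of three nitrogens: N5 carries a methyl group, N8 in the middle carries the formal positive charge, and N7 at the other end carries the formal negative charge. The alkyne `CC(=O)OC[C:3]#[C:4]C` has its triple bond between C3 and C4. C3 carries a methylene group that leads through an oxygen to the ester group, and C4 carries a methyl group. The drawing pairs N5 with C3 and N7 with C4, so two bonds form: N5-C3 and N7-C4. N8 forms no bond to carbon. The drawing marks no bond as broken. The product `CC(=O)OC[c:3]1[n:5](C)[n:8][n:7][c:4]1C` has a five-membered ring. C3, N5, N8, N7 and C4 make up that ring, with the methyl group still on N5 and the methylene group still on C3.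

A drawing carries no energies, and a sceptic wants the terms of any number settled in advance. For the numbers here, the level is B3LYP-D3(BJ)/def2-SVP in the gas phase, the energies are given in electronic energy and a barrier is counted from the complex of the two partners, unless something else is named. Likewise, charges are IAO charges and bond orders are Wiberg bond orders in the IAO basis. The path runs in one stage.

Where on that path does the transition state lie? The transition state lies at 30% of the stretch of the path in which the bonds change. How long are N5-C3 and N7-C4 at that place, and what bond orders do they have? 30% into the stretch of the path in which the bonds change, the electronic energy at B3LYP-D3(BJ)/def2-SVP in the gas phase stands at 22.7 kcal/mol above the complex of the two partners; N5-C3 is 2.21 Å long (bond order 0.26), N7-C4 is 2.14 Å long (0.31).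

What barrier does that make? The climb comes out as a 22.7 kcal/mol barrier in electronic energy above the complex of the two partners at B3LYP-D3(BJ)/def2-SVP in the gas phase. Beside it stands a 25.5 kcal/mol barrier in electronic energy above the complex of the two partners at ωB97M-V/def2-TZVP//B3LYP-D3(BJ)/def2-SVP in the gas phase.

How far have the bond changes come at this transition state? Judged by how far the bond changes have come at the transition state, 22% on average (under 40% early, over 60% late), the transition state is early; the per cent of the stretch says where it lies on the way, which is another measure.

Take N5-C3 and N7-C4 once more: where do they stand further along? 76% into the stretch of the path in which the bonds change, the electronic energy at B3LYP-D3(BJ)/def2-SVP in the gas phase stands at 17.3 kcal/mol below the complex of the two partners; N5-C3 is 1.72 Å long (bond order 0.90), N7-C4 is 1.55 Å long (1.03).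

Yet at 76% of that stretch the path is not yet at its end: the energy there lies 51.4 kcal/mol above the minimum at the product end of the path. Over the step as a whole, the calculation gives a -68.7 kcal/mol reaction energy in electronic energy between the minima at the two ends of the path at B3LYP-D3(BJ)/def2-SVP in the gas phase.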